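Take `COC(=O)[C:2]#[N+:9][S-:7].FC(F)(F)Oc1ccc([C:6]#[N:5])cc1>>COC(=O)[c:2]1[n:9][s:7][c:6](-c2ccc(OC(F)(F)F)cc2)[n:5]1` and start with the bonds: C2-N5 and S7-C6 have to be made, while nothing has to be broken outright. As drawn, from left to right, this step is a 1,3-dipolar cycloaddition of a nitrile sulfide to a cyano group. One partner is a small molecule, a methyl ester whose carbonyl carbon is attached to C2. C2 carries a triple bond to N9, and N9 is bonded to S7, which gives a chain of three atoms running out from the ester group. N9 has a formal positive charge, S7 has a formal negative charge, and the molecule as a whole is neutral. The ester group is the one substituent on C2, and S7 is a terminal atom with nothing further attached. The other partner has a benzene ring with two groups para to each other: a trifluoromethoxy group, attached through its oxygen, and the cyano group. In that cyano group, C6 is the carbon attached to the benzene ring, and it is triple-bonded to the terminal nitrogen N5. Each new bond joins an end of the three-atom chain to an end of the cyano group: C2 bonds to N5, and S7 bonds to C6. C2-N9 and N5-C6 are drawn triple in the reactants and stand as ring bonds in the product. What is new in the product is a five-membered ring with no formal charges, in which C2 bears the ester group, C6 bears the substituted benzene ring, and S7 has two ring neighbours. The two barriers are taken from the separated molecules; one level serves throughout, B3LYP-D3(BJ)/def2-SVP, for geometries and harmonic frequencies too; free energies are for ideal gases at 1 atm each, 298.15 K; in this class two molecules meet at the saddle point. A free energy of activation holds more than the electronic barrier: the changes in zero-point energy and thermal enthalpy, and the entropy change times minus the temperature. This step's correction, +13.2 kcal/mol, is the barrier in free energy, 17.8 kcal/mol, less the electronic barrier, 4.6 kcal/mol. +12.9 kcal/mol is the entropy term by itself: where two molecules moved and turned freely, one unit does so at the saddle point, and the rest has become vibration. With 38 of the class's steps counted the median correction is +12.7 kcal/mol; four in five range from +11.8 kcal/mol to +13.9 kcal/mol; the step told here lies inside that range. Once 12.7 kcal/mol was added, the electronic barrier came within the margin, 1.2 kcal/mol, of the barrier in free energy in at least four of five counted steps; estimate a further step likewise. On this step the rule predicts 17.3 kcal/mol, the calculation finds 17.8 kcal/mol, 0.5 kcal/mol away, inside the margin.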